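The ring carbons carry two methyl groups and one formyl group in the reaction as drawn, `C[C:3]1=[CH:4][CH:1]=[CH:6][C@:8]1(C)[CH:5]=O>>C[C:3]1=[C:8](C)[C@@H:6]([CH:5]=O)[CH:1]=[CH:4]1`. The step drawn here, read from left to right, is a [1,5]-sigmatropic shift of an acyl group around a cyclopentadiene ring.

The reactant is a ring of five carbons: C3, C4, C1, C6 and C8. C8 is its one saturated ring carbon and its stereocentre. It bears a methyl group and the formyl group, whose carbon is C5, and it is bonded to C3 and C6 in the ring. C3 bears the second methyl group and shares a ring double bond with C4, which bears one hydrogen. C1 and C6 each bear one hydrogen and share the other ring double bond. A single bond joins C4 to C1, so the two double bonds of the diene are linked through that bond. C6 therefore stands directly beside the carbon that holds the formyl group, on the side away from C3.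

One bond forms and one breaks: C5-C6 forms and C5-C8 breaks. C5 stays an aldehyde carbon, with its oxygen and its hydrogen on it in both structures. Around the ring, C8-C3 rises to a double bond and C1-C4 rises to a double bond, while C6-C1 drops to a single bond and C4-C3 drops to a single bond. The ring keeps its five carbons. New in the product, `C[C:3]1=[C:8](C)[C@@H:6]([CH:5]=O)[CH:1]=[CH:4]1`, is a saturated C6 bearing the formyl group and its hydrogen, and a double bond between C3 and C8, each with a methyl group on it.

Counted from the reactant at its lowest located minimum: electronic energies, gas phase, geometries from B3LYP-D3(BJ)/def2-SVP throughout. The barrier of this step: 14.7 kcal/mol at B3LYP-D3(BJ)/def2-SVP; 15.6 kcal/mol at ωB97M-V/def2-TZVP; the move, +0.9 kcal/mol. Eight of ten of the 60 steps of its class computed alike show a move between 0.0 kcal/mol and +3.2 kcal/mol, with a median of +2.2 kcal/mol: this step lies inside that span. What to allow for on a next step of this class computed alike: 2.2 kcal/mol around the barrier at B3LYP-D3(BJ)/def2-SVP with the class's median added, as in eight of ten or more of these steps. Tried on this step: 16.9 kcal/mol expected, 15.6 kcal/mol found at ωB97M-V/def2-TZVP: off by 1.3 kcal/mol, inside the allowance.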